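`FC(F)[C:5]1=[CH:7][C:1](=[O:2])[C:3](=[O:9])[O:6]1`

What does exchanging the difluoromethyl group for a trimethylsilyl group at C5 do to the barrier for loss of carbon monoxide from `[O:2]=[C:1]1[CH:7]=[C:5](C(F)F)[O:6][C:3]1=[O:9]` and `C[Si](C)(C)C1=CC(=O)C(=O)O1`?

Each reactant is a five-membered ring with two adjacent carbonyl groups. C1 carries O2 and C3 carries O9, while O6 links C3 to C5. C5 is double-bonded to C7, and C7 bears a hydrogen and joins C1. The varied group stands on C5, which is itself a reacting atom, although the bond to the group stays intact. O6-C3 and C3-C1 break, and C3 leaves with O9 as carbon monoxide. C3-O9 rises to a triple bond, O6-C5 rises to a double bond, C7-C5 drops to a single bond and C1-C7 rises to a double bond, giving the ketenes `O=C=CC(=O)C(F)F` and `C[Si](C)(C)C(=O)C=C=O`.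

The forecaster reasoned that O6 would be left electron poor once C3 departed with the electron pair of O6-C3, a mistaken premise, since such a bond normally leaves its pair with the more electronegative oxygen. On that premise, the forecaster expected a passing positive character around C5 and O6 at the transition state. In that picture, a group on C5 that pushes density toward that region should lower the barrier, and one that pulls density away should raise it. The forecaster judged the difluoromethyl group to be strongly withdrawing. The forecaster thought that the trimethylsilyl group would cushion the positive character as a net donor. The forecaster expected the trimethylsilyl member to have the lower barrier and guessed a definite size for the gap.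

Barriers are counted from the reactant at its lowest located minimum; unless something else is named they are given in electronic energy, in the gas phase, at ωB97M-V/def2-TZVP//B3LYP-D3(BJ)/def2-SVP. The blind forecast that the trimethylsilyl member would have the lower barrier does not hold: the barrier in electronic energy above the reactant at its lowest located minimum at ωB97M-V/def2-TZVP//B3LYP-D3(BJ)/def2-SVP in the gas phase for the trimethylsilyl member, 31.2 kcal/mol, is higher than that for the difluoromethyl member, 24.6 kcal/mol. For the size of the gap, the blind forecast of 2.0 kcal/mol for the gap by which the trimethylsilyl member would lie below the other, both barriers taken in electronic energy above the reactant at its lowest located minimum at ωB97M-V/def2-TZVP//B3LYP-D3(BJ)/def2-SVP in the gas phase, came out 8.6 kcal/mol too large. Set side by side in the calculation, the barrier in electronic energy above the reactant at its lowest located minimum at ωB97M-V/def2-TZVP//B3LYP-D3(BJ)/def2-SVP in the gas phase of the trimethylsilyl member lies 6.6 kcal/mol above that of the difluoromethyl member. At the level of the geometries, the barrier in electronic energy above the reactant at its lowest located minimum at B3LYP-D3(BJ)/def2-SVP in the gas phase for the trimethylsilyl member, 29.7 kcal/mol, is higher than that for the difluoromethyl member, 23.9 kcal/mol.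

The transition states come next, one bond at a time. Charges are IAO charges and bond orders are Wiberg bond orders in the IAO basis, at B3LYP-D3(BJ)/def2-SVP. Two bonds break in this step, and the one joining the two carbonyl carbons is taken up now. The share of its change in bond order that C3-C1 has made at the transition state of the trimethylsilyl member, 60%, is larger than that at the transition state of the difluoromethyl member, 53%. At the transition state of the difluoromethyl member, O6-C3 is further along than C3-C1. Now the other breaking bond, O6-C3, along with the charges on O6 and C1. The two members are about the same in the share of its change in bond order that O6-C3 has made, the charge on O6 and the charge on C1, all at the transition state. As for the place on the path, the transition state is late in both members. Turning to where the step ends, the reaction energy in electronic energy between the separate, relaxed molecules of the two sides at ωB97M-V/def2-TZVP//B3LYP-D3(BJ)/def2-SVP in the gas phase for the difluoromethyl member, 9.9 kcal/mol, is lower than that for the trimethylsilyl member, 18.0 kcal/mol.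

C3 itself leaves as carbon monoxide, and its charge comes next. The charge on C3 at the transition state of the difluoromethyl member, 0.30 e, is more positive than that at the transition state of the trimethylsilyl member, 0.26 e. Does the charge on C3 go along with the barrier here?

In this pair the lower barrier in electronic energy above the reactant at its lowest located minimum at ωB97M-V/def2-TZVP//B3LYP-D3(BJ)/def2-SVP in the gas phase goes with the more positive charge on C3 at the transition state.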